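Let us put the step on the board: `COC[NH2+:9][BH3-:7].C/[N:8]=[CH:6]/CC(F)(F)F>>COC[NH:9][BH2:7].C[NH:8][CH2:6]CC(F)(F)F`. On the left, N9 carries a methoxymethyl group and two hydrogens, one of them H9, and it is bonded to B7, which carries three hydrogens, one of them H7. As drawn, N9 has a formal plus charge and B7 a formal minus charge. In the other molecule, N8 carries a methyl group, and C6 carries a hydrogen and a methylene linked to a trifluoromethyl group.

The step drawn here, read from left to right, is a transfer of two hydrogens from an amine borane to an imine.

Reading across the arrow, we see that H9-N9 and B7-H7 break while H9-N8 and H7-C6 form, so two bonds break and two form. C6-N8 drops to a single bond. On the right, N9 and B7 carry no formal charge.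

The saddle point of this step and the minima on both sides are optimised at B3LYP-D3(BJ)/def2-SVP, and each other level is a single point on those geometries. How high is the barrier at each level? How far apart do the levels put it for this one saddle point?

Here the level is B3LYP-D3(BJ)/def2-SVP in the gas phase, energies are told in electronic energy and a barrier is measured from the separated molecules, save where something else is named. We start with the geometry's own level, where the calculation gives a 6.2 kcal/mol barrier at B3LYP-D3(BJ)/def2-SVP in the gas phase, in electronic energy, above the separated molecules. The single point with the other basis set comes to an 8.7 kcal/mol barrier at B3LYP-D3(BJ)/6-31G(d)//B3LYP-D3(BJ)/def2-SVP in the gas phase, in electronic energy, above the separated molecules. The second functional yields a 7.9 kcal/mol barrier at ωB97X-D/def2-SVP//B3LYP-D3(BJ)/def2-SVP in the gas phase, in electronic energy, above the separated molecules.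

What separates the two sides of the drawing? We take the levels in the same order, beginning with a -29.2 kcal/mol reaction energy at B3LYP-D3(BJ)/def2-SVP in the gas phase, in electronic energy, between the separate, relaxed molecules of the two sides. The single point with the other basis set comes to a -28.0 kcal/mol reaction energy at B3LYP-D3(BJ)/6-31G(d)//B3LYP-D3(BJ)/def2-SVP in the gas phase, in electronic energy, between the separate, relaxed molecules of the two sides. The second functional yields a -31.4 kcal/mol reaction energy at ωB97X-D/def2-SVP//B3LYP-D3(BJ)/def2-SVP in the gas phase, in electronic energy, between the separate, relaxed molecules of the two sides.

Now we set each single point beside the geometry's own level, again in the same order. In electronic energy in the gas phase, the change from B3LYP-D3(BJ)/def2-SVP to B3LYP-D3(BJ)/6-31G(d)//B3LYP-D3(BJ)/def2-SVP raises the barrier, counted from the separated molecules, by 2.5 kcal/mol. For the second functional, in electronic energy in the gas phase, the change from B3LYP-D3(BJ)/def2-SVP to ωB97X-D/def2-SVP//B3LYP-D3(BJ)/def2-SVP raises the barrier, counted from the separated molecules, by 1.7 kcal/mol.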